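In `C[N+:6](=[CH2:3])[N-:8]C(=O)c1ccccc1` the nitrogen N6 carries a formal positive charge, a methyl group and the methylene end C3, while its neighbour N8 carries a formal negative charge and a benzoyl group. In `CS[C:2]#[CH:7]` a methylthio group sits on C2, and C7 bears a single hydrogen. The step as drawn is `C[N+:6](=[CH2:3])[N-:8]C(=O)c1ccccc1.CS[C:2]#[CH:7]>>CS[C:2]1=[CH:7][N:8](C(=O)c2ccccc2)[N:6](C)[CH2:3]1`. As drawn, from left to right, this step is a 1,3-dipolar cycloaddition of an azomethine imine to an alkyne. Two bonds form, C3-C2 and N8-C7, while C3-N6 drops to a single bond and C2-C7 drops from a triple to a double bond. The drawn product has a five-membered ring.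

The forecaster reasoned that the lone pair on sulfur should push electron density toward C7. It reasoned that C3 should be the electrophilic end of the dipole and N8 the nucleophilic end, though acylation would damp that. The forecaster argued that joining N8 to C7 and C3 to C2 would be a mismatched pairing. The forecaster judged both partners fairly reactive, and it expected the mismatch to raise the barrier. The forecaster reasoned that conjugation with sulfur should stabilize the ring double bond, and it expected the step to be downhill.

How high is the saddle point? Energies are given in electronic energy at ωB97M-V/def2-TZVP//B3LYP-D3(BJ)/def2-SVP in the gas phase and a barrier is counted from the separated molecules, unless something else is named. The calculation finds a 9.3 kcal/mol barrier at ωB97M-V/def2-TZVP//B3LYP-D3(BJ)/def2-SVP in the gas phase, in electronic energy, above the separated molecules. The blind forecast of 16.0 kcal/mol for the barrier in electronic energy above the separated molecules at ωB97M-V/def2-TZVP//B3LYP-D3(BJ)/def2-SVP in the gas phase proved 6.7 kcal/mol too high.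

That figure is one of several for the same saddle point. Zero-point energy is the vibrational energy that a molecule keeps even at absolute zero. Including it yields a 10.2 kcal/mol barrier at ωB97M-V/def2-TZVP//B3LYP-D3(BJ)/def2-SVP in the gas phase, in electronic energy with zero-point energy, above the separated molecules. Enthalpy comes next, with a 9.9 kcal/mol barrier at ωB97M-V/def2-TZVP//B3LYP-D3(BJ)/def2-SVP in the gas phase, in enthalpy, above the separated molecules. Free energy brings a 22.8 kcal/mol barrier at ωB97M-V/def2-TZVP//B3LYP-D3(BJ)/def2-SVP in the gas phase, in free energy (harmonic, 1 atm), above the separated molecules. Treating the low modes separately gives a 23.6 kcal/mol barrier at ωB97M-V/def2-TZVP//B3LYP-D3(BJ)/def2-SVP in the gas phase, in free energy (low modes after Grimme, 1 atm), above the separated molecules. Changing the standard state leads to a 20.9 kcal/mol barrier at ωB97M-V/def2-TZVP//B3LYP-D3(BJ)/def2-SVP in the gas phase, in free energy (harmonic, 1 M), above the separated molecules. Both changes at once yield a 21.7 kcal/mol barrier at ωB97M-V/def2-TZVP//B3LYP-D3(BJ)/def2-SVP in the gas phase, in free energy (low modes after Grimme, 1 M), above the separated molecules.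

The count can also start elsewhere, since the partners first meet in a complex. From that minimum the calculation has a 10.8 kcal/mol barrier at ωB97M-V/def2-TZVP//B3LYP-D3(BJ)/def2-SVP in the gas phase, in electronic energy, above the complex of the two partners. The same zero carries a 13.8 kcal/mol barrier at ωB97M-V/def2-TZVP//B3LYP-D3(BJ)/def2-SVP in the gas phase, in free energy (harmonic, 1 atm), above the complex of the two partners. With the low modes treated separately, the figure is a 12.4 kcal/mol barrier at ωB97M-V/def2-TZVP//B3LYP-D3(BJ)/def2-SVP in the gas phase, in free energy (low modes after Grimme, 1 atm), above the complex of the two partners. How far apart do the two zeros lie? Counted from the complex of the two partners the barrier in electronic energy at B3LYP-D3(BJ)/def2-SVP in the gas phase is 3.3 kcal/mol higher than counted from the separated molecules. One caution: in a basis of this size each partner borrows the other's basis functions once the two are close, which lowers the complex and the transition state by a few kcal/mol against the separated molecules (basis-set superposition).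

Where does the step lead? The path ends with a reaction energy of -58.1 kcal/mol at ωB97M-V/def2-TZVP//B3LYP-D3(BJ)/def2-SVP in the gas phase, in electronic energy, between the minima at the two ends of the path. The geometry method returns a reaction energy of -56.9 kcal/mol at B3LYP-D3(BJ)/def2-SVP in the gas phase, in electronic energy, between the minima at the two ends of the path. The step shows a reaction energy of -61.3 kcal/mol at ωB97M-V/def2-TZVP//B3LYP-D3(BJ)/def2-SVP in the gas phase, in electronic energy, between the separate, relaxed molecules of the two sides. The blind forecast of -50.0 kcal/mol for the reaction energy in electronic energy between the separate, relaxed molecules of the two sides at ωB97M-V/def2-TZVP//B3LYP-D3(BJ)/def2-SVP in the gas phase proved 11.3 kcal/mol too high.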